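Which bonds are made and broken in `C/[N:6]=[C:2](\C(F)(F)F)[O:7][c:3]1ccc(Cl)cc1>>C[N:6]([C:2](C(F)(F)F)=[O:7])[c:3]1ccc(Cl)cc1`, and what sits at the reacting atoms? The step drawn here, read from left to right, is a Chapman rearrangement. The bond to be made is C3-N6, and the bond to be broken is C3-O7. Reactant and product are isomers, each a single neutral molecule with no formal charge on any atom. The reactant is an aryl imidate. Its central carbon, C2, carries a trifluoromethyl group, a double bond to N6 and a single bond to O7. N6 bears a methyl group and no hydrogen. O7 links C2 to C3, a carbon of a six-membered benzene ring. C3 has no hydrogen, and its other two bonds are to its ring neighbours. A chlorine atom stands on the ring carbon para to C3. The connection from C3 to N6 in the reactant runs through O7 and C2, and these four atoms form an open chain. The aryl group leaves O7 and is bonded to N6 in the product. At C2, O7-C2 rises to a double bond and C2-N6 drops to a single bond. The product is an amide whose nitrogen, N6, carries three carbon atoms: the methyl carbon, C2 and C3. O7 in the product is bonded to C2 alone. The level is B3LYP-D3(BJ)/def2-SVP throughout, and the kind of energy is electronic; a barrier is counted from the reactant at its lowest located minimum; every structure stays as optimised in the gas phase; a solvent model changes the energy alone. The barrier of this step is 43.9 kcal/mol in the gas phase, 41.7 kcal/mol in a conductor-like polarizable continuum model of acetonitrile; that makes a shift of -2.2 kcal/mol. Among the steps counted for the class, 151 in all, the barrier shifts by a median of -2.1 kcal/mol, in eight of ten steps by -3.5 kcal/mol to -1.1 kcal/mol; this step belongs to those counted and lies within that span. For a further step that belongs to this class, take 2.1 kcal/mol off the value in the gas phase, and the result estimates that step's barrier in the conductor-like model of acetonitrile; that estimate has a margin of 1.4 kcal/mol, the farthest that the span runs from its median; what the margin covers is the shift's spread among the counted steps, not a model's error; with 1.4 kcal/mol of margin on 2.1 kcal/mol, eight cases of ten share the sign of the shift, while its size runs from -3.5 kcal/mol to -1.1 kcal/mol. On the present step 43.9 kcal/mol less 2.1 kcal/mol comes out at 41.8 kcal/mol, and the calculation in the conductor-like model of acetonitrile has 41.7 kcal/mol; the gap, 0.1 kcal/mol, lies inside the margin; with nothing taken off the gap would be 2.2 kcal/mol.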